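Start with the reaction as drawn: `Br[C:7]([CH:2]=[CH2:5])=[CH2:9].c1ccc(CC[CH:3]=[O:8])cc1>>Br[C:7]1=[CH:2][CH2:5][C@H:3](CCc2ccccc2)[O:8][CH2:9]1`. The diene `[CH2:5]=[CH:2][C:7](=[CH2:9])Br` meets the aldehyde `[O:8]=[CH:3]CCc1ccccc1`. Two bonds form, C5-C3 at the carbonyl carbon and C9-O8 at the carbonyl oxygen, and the product carries a ring of six atoms. C2-C7 rises to a double bond, and C2-C5, C7-C9 and C3-O8 drop to single bonds. Bromine sits on C7, between C2 and C9.

In this benzyl member, a chain of two methylenes joins C3 to a plain phenyl ring. The 4-(trifluoromethyl)phenyl member uses the aldehyde `[O:8]=[CH:3]Cc1ccc(C(F)(F)F)cc1` with the same diene. There, a single methylene joins C3 to a ring carrying a trifluoromethyl group. The change therefore sits on the group attached to C3, an atom that gains a bond.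

The forecaster reasoned that the aldehyde would be the electrophilic partner, and that whatever pulls electron density away from C3 and O8 should lower the barrier. It reasoned that the trifluoromethyl group would pull through the one methylene to C3. The plain phenyl ring behind two methylenes was expected to have a weak influence on C3. The forecaster expected the 4-(trifluoromethyl)phenyl member to have the lower barrier, and it guessed the size of the gap as well.

Unless something else is named, barriers are counted from the separated molecules and given in electronic energy, in the gas phase, at ωB97M-V/def2-TZVP//B3LYP-D3(BJ)/def2-SVP. The blind forecast that the 4-(trifluoromethyl)phenyl member would have the lower barrier holds: the barrier in electronic energy above the separated molecules at ωB97M-V/def2-TZVP//B3LYP-D3(BJ)/def2-SVP in the gas phase for the benzyl member, 27.5 kcal/mol, is higher than that for the 4-(trifluoromethyl)phenyl member, 25.4 kcal/mol. In the calculation, the barrier in electronic energy above the separated molecules at ωB97M-V/def2-TZVP//B3LYP-D3(BJ)/def2-SVP in the gas phase of the 4-(trifluoromethyl)phenyl member lies 2.1 kcal/mol below that of the benzyl member. On the size of that gap, the blind forecast of 1.5 kcal/mol for the gap by which the 4-(trifluoromethyl)phenyl member would lie below the other, both barriers taken in electronic energy above the separated molecules at ωB97M-V/def2-TZVP//B3LYP-D3(BJ)/def2-SVP in the gas phase, came out 0.6 kcal/mol too small, which counts as a hit.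

Now the two transition states. The group hangs on C3. The bonds to ask about are C5-C3 at that carbon, then C9-O8 at the oxygen. Bond orders are Wiberg bond orders in the IAO basis and charges are IAO charges, at B3LYP-D3(BJ)/def2-SVP. At the two saddle points, the two members are about the same in the C5-C3 distance, the C9-O8 distance, the charge on C5, the charge on C9, the charge on C3 and the charge on O8, all at the transition state. The transition state is central in both members.

Next comes the end of the step, where the reaction energy in electronic energy between the separate, relaxed molecules of the two sides at ωB97M-V/def2-TZVP//B3LYP-D3(BJ)/def2-SVP in the gas phase for the benzyl member, -29.7 kcal/mol, and that for the 4-(trifluoromethyl)phenyl member, -30.0 kcal/mol, are about the same. For the same two transition states, the barrier in electronic energy above the separated molecules at B3LYP-D3(BJ)/def2-SVP in the gas phase for the 4-(trifluoromethyl)phenyl member, 19.4 kcal/mol, is lower than that for the benzyl member, 21.8 kcal/mol.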